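An ethyl group sits on each nitrogen of the carbodiimide `CCN=[C:2]=[N:4]CC`; N4 is one of these two nitrogen atoms, and it is doubly bonded to the central carbon C2. The partner `[O:8]=[CH:5][OH:9]` is formic acid, in which O8 is the carbonyl oxygen, O9 is the hydroxyl oxygen and H9 stands on O9, while a hydrogen completes the substitution at C5. The reaction as drawn is `CCN=[C:2]=[N:4]CC.[O:8]=[CH:5][OH:9]>>CC/N=[C:2](/[NH:4]CC)[O:8][CH:5]=[O:9]`. As drawn, from left to right, this step is an addition of a carboxylic acid to a carbodiimide over a ring of six, giving the O-acylisourea. The product side holds the single molecule `CC/N=[C:2](/[NH:4]CC)[O:8][CH:5]=[O:9]`, in which the two partners are joined through oxygen. Two bonds are new on that side: C2-O8 forms between the central carbon and the carbonyl oxygen of the acid, and N4-H9 forms between the labelled nitrogen and the hydrogen of the hydroxyl group. One bond is gone, as O9-H9 breaks. The double bonds drawn at the reacting atoms change as well. N4-C2 drops to a single bond, which leaves N4 carrying its ethyl group and the former H9. O8-C5 drops to a single bond, and C5-O9 rises to a double bond, so the carbonyl group of the product holds the oxygen that carried H9 in the acid. In this class two molecules become one; each reaction energy is the difference between the separate, relaxed molecules of the two sides: what the product side has, less what the reactant side has; energies, geometries and harmonic frequencies alike come from B3LYP-D3(BJ)/def2-SVP, gas phase. This step's reaction energy is -20.7 kcal/mol in electronic energy and -17.7 kcal/mol with zero-point energy: a correction of +3.0 kcal/mol. Zero-point energy is what vibrations hold even at absolute zero, and the correction is its change from the reactant side to the product side; two molecules end as one, so free motion has turned into further vibrations, and the product side holds more zero-point energy. Over 30,156 computed steps of every class in which two molecules become one (up to 28 non-hydrogen atoms), the corrections have their median at +4.5 kcal/mol; +3.4 kcal/mol to +5.6 kcal/mol holds four in five; for a similar step of a class not counted here the rule by the count of molecules says: add 4.5 kcal/mol to its electronic reaction energy; margin 1.1 kcal/mol. That count is mostly of cycloadditions, though, and a whole class of any kind can lie outside its margin. In this one class 71 steps are counted: median correction +2.7 kcal/mol, four fifths of them between +2.5 kcal/mol and +3.0 kcal/mol; this step lies at the upper end of that range. For a further step of the class: add 2.7 kcal/mol to its electronic reaction energy to obtain the one with zero-point energy; margin 0.3 kcal/mol, that range's farthest reach from its median, which covers at least four in five of the counted steps; such a margin covers the correction alone and says nothing of how accurate either reaction energy is. Worked on this step, the rule by the count of molecules gives -16.2 kcal/mol; the calculation has -17.7 kcal/mol; the two lie 1.5 kcal/mol apart, outside the count's margin of 1.1 kcal/mol. The class's rule on this step: -20.7 kcal/mol plus 2.7 kcal/mol gives -18.0 kcal/mol, which lies 0.3 kcal/mol from the computed -17.7 kcal/mol, inside the class's margin of 0.3 kcal/mol; the nearer estimate is the class's.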